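Let us start with what is drawn on the board. The diene `C[C:8]1=[CH:5]C[CH:6]=[CH:2]1` is a five-membered carbocycle. Its two double bonds run C8 to C5 and C6 to C2. C8 carries a methyl group, C2, C5 and C6 each carry a hydrogen, and one methylene group links C5 and C6 on the other side. The partner `[O:3]=[CH:7]C(F)(F)F` is an aldehyde, with a trifluoromethyl group sitting directly on the carbonyl carbon C7 and O3 as its oxygen.

In the product `C[C:8]1=[CH:2][C@H:6]2C[C@@H:5]1[C@@H:7](C(F)(F)F)[O:3]2` two new bonds appear: C5-C7 forms and C6-O3 forms. C5-C8 drops to a single bond, C2-C6 drops to a single bond, C7-O3 drops to a single bond, and C8-C2 rises to a double bond. At the transition state the reacting atoms form a ring of six atoms, and the approach we look at is the endo one.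

What would one say with only these drawings? The forecaster reasoned that the ring keeps the diene ready to react, so that no conformational price should be due. It thought that the methyl group feeds density toward C5, and that the trifluoromethyl group drains the carbonyl carbon. The forecaster concluded that the partners suit each other, and it expected a barrier beneath that of an unactivated carbon dienophile. For the reaction energy the forecaster argued that a strong carbon-oxygen pi bond is given up and that the bridged ether costs something. It still expected a release of energy, since two sigma bonds should replace two pi bonds.

Now we need numbers, and with them a convention: energies are given in electronic energy at ωB97M-V/def2-TZVP//B3LYP-D3(BJ)/def2-SVP in the gas phase, unless something else is named, and a barrier is counted from the separated molecules. For this saddle point the calculation finds an 8.4 kcal/mol barrier in electronic energy above the separated molecules at ωB97M-V/def2-TZVP//B3LYP-D3(BJ)/def2-SVP in the gas phase. On the height of the climb, the blind forecast of 15.0 kcal/mol for the barrier in electronic energy above the separated molecules at ωB97M-V/def2-TZVP//B3LYP-D3(BJ)/def2-SVP in the gas phase lies 6.6 kcal/mol over the calculated value. Across the whole step we get a reaction energy of -21.7 kcal/mol in electronic energy between the separate, relaxed molecules of the two sides at ωB97M-V/def2-TZVP//B3LYP-D3(BJ)/def2-SVP in the gas phase. The blind forecast of -16.0 kcal/mol for the reaction energy in electronic energy between the separate, relaxed molecules of the two sides at ωB97M-V/def2-TZVP//B3LYP-D3(BJ)/def2-SVP in the gas phase lies 5.7 kcal/mol over the calculated value.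

That same saddle point can be quoted in other ways. We change the level and leave the geometries alone: keeping the structures of the saddle point and of the minima on both sides as B3LYP-D3(BJ)/def2-SVP gave them, the barrier in electronic energy above the separated molecules in the gas phase is 3.8 kcal/mol at B3LYP-D3(BJ)/def2-SVP, 6.6 kcal/mol at M06-2X/6-311+G(d,p), 9.0 kcal/mol at M06-2X/def2-TZVP, 5.3 kcal/mol at PBE0-D3(BJ)/def2-TZVP and 8.4 kcal/mol at ωB97M-V/def2-TZVP. Against the geometry's own level, going from B3LYP-D3(BJ)/def2-SVP to PBE0-D3(BJ)/def2-TZVP//B3LYP-D3(BJ)/def2-SVP, in electronic energy in the gas phase, raises the barrier, counted from the separated molecules, by 1.5 kcal/mol. Next on the board, going from B3LYP-D3(BJ)/def2-SVP to M06-2X/6-311+G(d,p)//B3LYP-D3(BJ)/def2-SVP, in electronic energy in the gas phase, raises the barrier, counted from the separated molecules, by 2.9 kcal/mol. With the other basis set, going from B3LYP-D3(BJ)/def2-SVP to M06-2X/def2-TZVP//B3LYP-D3(BJ)/def2-SVP, in electronic energy in the gas phase, raises the barrier, counted from the separated molecules, by 5.2 kcal/mol.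

The surroundings come at the end. For toluene, going from the gas phase to a conductor-like polarizable continuum model of toluene at B3LYP-D3(BJ)/def2-SVP, in electronic energy, moves the barrier, counted from the separated molecules, by 0.7 kcal/mol, which counts as about the same, and going from the gas phase to the SMD (solvation model based on density) continuum model of toluene at B3LYP-D3(BJ)/def2-SVP, in electronic energy, moves the barrier, counted from the separated molecules, by 0.1 kcal/mol, which counts as about the same. For acetonitrile, going from the gas phase to a conductor-like polarizable continuum model of acetonitrile at B3LYP-D3(BJ)/def2-SVP, in electronic energy, lowers the barrier, counted from the separated molecules, by 1.3 kcal/mol, whereas going from the gas phase to the SMD (solvation model based on density) continuum model of acetonitrile at B3LYP-D3(BJ)/def2-SVP, in electronic energy, moves the barrier, counted from the separated molecules, by 0.6 kcal/mol, which counts as about the same.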